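I start with what the drawing gives me. One molecule is `CC[N+:9](=[CH2:4])[O-:8]`. N9 carries an ethyl group and a positive charge. O8, the negative end, carries no substituent. C4 is a bare methylene end, double-bonded to N9. The other molecule is `c1cncc(C[C:7]#[CH:6])c1`. Its triple bond runs between C6 and C7. C6 bears one hydrogen. C7 bears a methylene that leads to the pyridine ring.

The unit C4, N9, O8 can close onto the two carbons of the triple bond, so a ring of five atoms results. That leaves two orientations, and I write both down. One way is `CC[N+:9](=[CH2:4])[O-:8].c1cncc(C[C:7]#[CH:6])c1>>CC[N:9]1[CH2:4][C:7](Cc2cccnc2)=[CH:6][O:8]1`. Here C4-C7 forms and O8-C6 forms, and the pyridylmethyl group ends up on the carbon bonded to C4. This is the substituted carbon at carbon path. The other way is `CC[N+:9](=[CH2:4])[O-:8].c1cncc(C[C:7]#[CH:6])c1>>CC[N:9]1[CH2:4][CH:6]=[C:7](Cc2cccnc2)[O:8]1`. Here C4-C6 forms and O8-C7 forms, and the pyridylmethyl group ends up on the carbon bonded to O8. This is the substituted carbon at oxygen path. In both, C4-N9 drops to a single bond and C6-C7 drops to a double bond.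

What should the structures alone say about this choice? The forecaster reasoned that on the substituted carbon at carbon path the pyridylmethyl group would be pressed against the ethyl group on N9, which is probably mistaken, as C4 lies between C7 and N9 there, just as O8 does on the other path. It reasoned that O8 would offer open space to that group on the other path. The forecaster argued that the larger orbital coefficients would sit on the less substituted ends, C4 and C6, and that these two atoms should pair. The forecaster thought that the pyridine ring would be too remote to change this. The forecaster expected that the path forming C4-C6 and O8-C7 would have the lower barrier. It also guessed the size of the gap between the two barriers.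

Unless something else is named, barriers are counted from the separated molecules and given in electronic energy, in the gas phase, at ωB97M-V/def2-TZVP//B3LYP-D3(BJ)/def2-SVP. The blind forecast that the substituted carbon at oxygen path would have the lower barrier holds: the barrier in electronic energy above the separated molecules at ωB97M-V/def2-TZVP//B3LYP-D3(BJ)/def2-SVP in the gas phase on the substituted carbon at oxygen path, 10.1 kcal/mol, is lower than that on the substituted carbon at carbon path, 12.5 kcal/mol. On the size of the gap, the blind forecast of 2.5 kcal/mol for the gap by which the substituted carbon at oxygen path would lie below the other, both barriers taken in electronic energy above the separated molecules at ωB97M-V/def2-TZVP//B3LYP-D3(BJ)/def2-SVP in the gas phase, came out 0.1 kcal/mol too large, which counts as a hit.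

I put the two paths side by side now. The barrier in electronic energy above the separated molecules at ωB97M-V/def2-TZVP//B3LYP-D3(BJ)/def2-SVP in the gas phase of the substituted carbon at carbon path lies 2.4 kcal/mol above that of the substituted carbon at oxygen path. The substituted carbon at oxygen path is favoured over the substituted carbon at carbon path, of the paths computed.

Next I go to the saddle points. At each transition state the reacting atoms form a ring of five atoms. How far have the new bonds come there? The bond orders are of Wiberg's kind, in the IAO basis and the charges are IAO charges, at B3LYP-D3(BJ)/def2-SVP. I take the path that joins O8 to C7. C4-C6 has made 36% of its change in bond order at the transition state of the substituted carbon at oxygen path. O8-C7 has made 27% of its change in bond order. Now the path that joins O8 to C6. C4-C7 has made 35% of its change in bond order at the transition state of the substituted carbon at carbon path. C4-C7 and O8-C6 are about equally far along at the transition state of the substituted carbon at carbon path, and O8-C6 has made 30% of its change in bond order at the transition state of the substituted carbon at carbon path. Where on the path do these points sit? The transition state is early in both paths.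

Now the charges. I begin with the two atoms of the nitrogen-bearing unit. The charge on C4 at the transition state of the substituted carbon at oxygen path, -0.18 e, and that at the transition state of the substituted carbon at carbon path, -0.20 e, are about the same. The charge on O8 at the transition state of the substituted carbon at oxygen path, -0.46 e, is more negative than that at the transition state of the substituted carbon at carbon path, -0.42 e. I move on to the two carbons of the triple bond. The path that pairs C4 with C6 shows -0.27 e on C6 at the transition state of the substituted carbon at oxygen path and 0.03 e on C7. The path that pairs C4 with C7 shows -0.09 e on C7 at the transition state of the substituted carbon at carbon path and -0.17 e on C6.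

I look at the two barriers once more. The barrier in electronic energy above the separated molecules at B3LYP-D3(BJ)/def2-SVP in the gas phase on the substituted carbon at oxygen path, 4.6 kcal/mol, is lower than that on the substituted carbon at carbon path, 7.6 kcal/mol. That leaves the two ring products. The reaction energy in electronic energy between the separate, relaxed molecules of the two sides at ωB97M-V/def2-TZVP//B3LYP-D3(BJ)/def2-SVP in the gas phase on the substituted carbon at oxygen path, -53.2 kcal/mol, is lower than that on the substituted carbon at carbon path, -51.1 kcal/mol.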